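One new bond has to be made in `C/N=[C:6]1/CO[CH2:9][O:8]1>>C/N=[CH:6]/CO[CH:9]=[O:8]`: C6-H9 forms. Two bonds have to be broken: C9-H9 breaks, and C6-O8 breaks. The steps classed with this one are steps that start from one molecule, taken from two public data sets and computed anew; they share one pattern of bonds with it: a carbon-hydrogen bond forms, a carbon-hydrogen bond breaks, a carbon-oxygen bond breaks and a carbon-oxygen single bond becomes a double bond. The class takes in which changing bonds share an atom and leaves out all else in a structure; in size the members go up to 9 non-hydrogen atoms. What are you looking at on the left? You have a five-membered ring of C6, O8, C9, a second oxygen and a methylene carbon. C6 carries a double bond to a nitrogen outside the ring, and that nitrogen bears a methyl group. C9 stands between the two ring oxygens and holds H9 and one other hydrogen. Where does H9 go? You take it off C9 and put it on C6. C6-O8 is lost, so the ring opens, and C9-O8 rises to a double bond. At the saddle point the reacting atoms C6, H9, C9 and O8 form a ring of four atoms. And what do you have on the right? You have an open chain with a formate ester group: C9 now bears one hydrogen, the double bond to O8 and a single bond to the ester oxygen. C6 is now an imine carbon bearing the former H9, the nitrogen and the methylene carbon. Counted from the minimum at the reactant end of the path: electronic energies, gas phase, geometries from B3LYP-D3(BJ)/def2-SVP throughout. At B3LYP-D3(BJ)/def2-SVP this step's barrier is 73.1 kcal/mol, at ωB97M-V/def2-TZVP 75.7 kcal/mol: a move by +2.6 kcal/mol. The 64 steps of its class computed alike show +2.5 kcal/mol in the median for that change, eight of ten between +1.3 kcal/mol and +4.9 kcal/mol: this step lies inside that span. With the median of the class added, the barrier at B3LYP-D3(BJ)/def2-SVP met the one at ωB97M-V/def2-TZVP within 2.4 kcal/mol in eight of ten or more of the counted steps; the same sum and allowance serve for a next step computed alike. Taken as it is, this step's barrier at B3LYP-D3(BJ)/def2-SVP misses the one at ωB97M-V/def2-TZVP by 2.6 kcal/mol; the sum with the median, 75.6 kcal/mol, is 0.1 kcal/mol off, within the allowance. The 64 steps counted include this step.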